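`C[Si](C)(C)O[C:4]1=[C:6](C)[CH2:3][S@:7](=O)[O:9][CH2:5]1>>C[Si](C)(C)O[C:4]([C:6](C)=[CH2:3])=[CH2:5].O=[S:7]=[O:9]`

`C[C:6]1=[C:4](c2cccc([N+](=O)[O-])c2)[CH2:5][O:9][S@@:7](=O)[CH2:3]1>>C[C:6]([C:4](c1cccc([N+](=O)[O-])c1)=[CH2:5])=[CH2:3].O=[S:7]=[O:9]`

The pair shown is made of two reactions of a single class: from left to right as drawn, a retro-hetero-Diels-Alder loss of sulfur dioxide from a sultine to a diene each time.

The trimethylsiloxy member and the 3-nitrophenyl member share one ring on the left-hand side: six atoms, running C4, C6, C3, S7, O9, C5 and back to C4, with a double bond between C4 and C6, a methyl group on C6 and a second oxygen doubly bonded to S7. That ring is the whole left-hand side. On the right-hand side stand two molecules: sulfur dioxide, made of S7, O9 and that second oxygen, and an open-chain diene in which C3, C6, C4 and C5 are linked in a chain. C3-S7 breaks and C5-O9 breaks, and the ring is gone. C3-C6 rises to a double bond, C4-C5 rises to a double bond, and O9-S7 rises to a double bond. C6-C4 drops to a single bond. The one group that differs sits on C4. In the trimethylsiloxy member, C4 carries an oxygen, and that oxygen carries a silicon with three methyl groups. In the 3-nitrophenyl member, C4 carries a benzene ring directly, and the nitro group stands on that ring at the meta position, further off. On both sides of each reaction the group stands on C4, an atom whose own bonds change, and C4 is next to C5 and C6. C3, S7 and O9 lie further off.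

Either member's reaction energy is a difference between the separate, relaxed molecules of the two sides: right-hand side less left-hand side; neither the level nor the medium changes: each number is a reaction energy at B3LYP-D3(BJ)/def2-SVP in the gas phase; the structures of reactants and products were optimised once, at B3LYP-D3(BJ)/def2-SVP, and their harmonic frequencies come from that level too; which member has the lower, that is the more negative, reaction energy is said only for differences above 1.0 kcal/mol; in the free energies the temperature is 298.15 K and each molecule is an ideal gas at 1 atm; both reactions split one molecule into two; the entropy gained with the new free motion enters only the free energy, with a minus sign.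

In electronic energy the trimethylsiloxy member shows a reaction energy of 17.9 kcal/mol, the 3-nitrophenyl member one of 16.5 kcal/mol; the difference comes to 1.4 kcal/mol, and the lower value belongs to the 3-nitrophenyl member.

In free energy, 0.7 kcal/mol is computed as the reaction energy of the trimethylsiloxy member, 0.8 kcal/mol as that of the 3-nitrophenyl member; the two differ by 0.1 kcal/mol: too close to call.

Run the 3-nitrophenyl member's reaction forwards and the trimethylsiloxy member's backwards, on paper: the energy of that exchange is the 3-nitrophenyl member's reaction energy less the trimethylsiloxy member's.

As the kind of energy changes, the trimethylsiloxy member's reaction energy shifts by -17.2 kcal/mol, the 3-nitrophenyl member's by -15.7 kcal/mol; with its sign, the difference is -1.4 kcal/mol before and +0.1 kcal/mol after the change, 1.5 kcal/mol apart.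

From 221 reactions of this class 240 pairs were formed and counted: this change of the kind of energy shifts a reaction energy by 16.3 kcal/mol and the difference within a pair by 0.4 kcal/mol, median sizes; in eight pairs out of ten the difference changes by at most 0.7 kcal/mol; ranking is possible in electronic energy for 132 pairs: in free energy the ranking comes out the same in 121, opposite in none, too close to call in 11; this pair was itself counted.

If the pair is a new one of this class, no correction is applied: the difference in electronic energy is taken over in free energy, and eight times out of ten that misses by 0.7 kcal/mol or less; of the 132 ranked pairs the ranking survives in 121; for a single reaction energy the median shift is 16.3 kcal/mol, two times the difference's 0.4 kcal/mol or more; the 0.7 kcal/mol reflects how the differences scatter, not how accurate the harmonic treatment is.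

For this pair the rule is off by 1.5 kcal/mol, a miss outside the 0.7 kcal/mol that covers eight pairs in ten; and a ranking is possible in electronic energy (the 3-nitrophenyl member lower) but not in free energy.

How often such an estimate holds was counted on some computed cases of the class; for further cases it may hold less often.

The def2-SVP basis is too small for the bonds of oxidised sulfur. With the geometries unchanged, a better level, ωB97M-V/def2-TZVP, gives electronic reaction energies of +10.0 kcal/mol for the trimethylsiloxy member and +10.0 kcal/mol for the 3-nitrophenyl member. By those values the two reaction energies are too close to rank. In free energy, by the same corrections as above, they become -7.2 kcal/mol for the trimethylsiloxy member and -5.7 kcal/mol for the 3-nitrophenyl member, so there the trimethylsiloxy member has the lower reaction energy. In free energy each step is therefore downhill, not uphill.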